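Let us start with the bonds. In `CC(=O)[c:7]1[cH:11][cH:2][cH:10][c:6]([O:9][CH2:12][CH:1]=[CH2:8])[cH:13]1` the allyl group hangs on O9 through C12, and its other end is the methylene carbon C8. To reach `CC(=O)[C:7]1=[CH:13][C:6](=[O:9])[C@H:10]([CH2:8][CH:1]=[CH2:12])[CH:2]=[CH:11]1`, C10-C8 forms and O9-C12 breaks. What else has to change in the drawing? C6-O9 rises to a double bond, and you get a ketone where the ether oxygen stood. C12-C1 rises to a double bond, while C1-C8 drops to a single bond, so the allyl group is turned end for end. C10 now carries four single bonds, one of them to hydrogen, and the drawn double bonds of the six-membered carbon ring are left at C2-C11 and C7-C13. The acetyl group on C7 stays as it is drawn.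

Which atoms take part at the saddle point? Follow them round: C10, C6, O9, C12, C1, C8. These six reacting atoms form a ring at the transition state, in a chair shape, and bonds such as C2-C11 and C7-C13 lie outside it.

Now you have two questions. How high is the barrier? And how does that number differ when another level is put on the same optimised structures? Before any energy, the convention: the level is B3LYP-D3(BJ)/def2-SVP in the gas phase and the energies are given in electronic energy, unless something else is named; a barrier is counted from the reactant at its lowest located minimum.

For the barrier, here is what you need: with the saddle point and the minima on both sides kept as optimised at B3LYP-D3(BJ)/def2-SVP, the barrier in electronic energy above the reactant at its lowest located minimum in the gas phase comes to 35.5 kcal/mol at B3LYP-D3(BJ)/def2-SVP, 39.7 kcal/mol at ωB97X-D/6-311+G(d,p) and 43.2 kcal/mol at ωB97X-D/def2-SVP.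

What about the two sides of the step? At the geometry's own level you get a reaction energy in electronic energy between the separate, relaxed molecules of the two sides at B3LYP-D3(BJ)/def2-SVP in the gas phase that comes to 12.6 kcal/mol. The next level yields a reaction energy in electronic energy between the separate, relaxed molecules of the two sides at ωB97X-D/6-311+G(d,p)//B3LYP-D3(BJ)/def2-SVP in the gas phase that comes to 9.0 kcal/mol. The third yields a reaction energy in electronic energy between the separate, relaxed molecules of the two sides at ωB97X-D/def2-SVP//B3LYP-D3(BJ)/def2-SVP in the gas phase that comes to 11.4 kcal/mol.

Now take the shifts against the geometry's own level, in the same order. To begin, in electronic energy in the gas phase, the change from B3LYP-D3(BJ)/def2-SVP to ωB97X-D/6-311+G(d,p)//B3LYP-D3(BJ)/def2-SVP raises the barrier, counted from the reactant at its lowest located minimum, by 4.1 kcal/mol. Then, in electronic energy in the gas phase, the change from B3LYP-D3(BJ)/def2-SVP to ωB97X-D/def2-SVP//B3LYP-D3(BJ)/def2-SVP raises the barrier, counted from the reactant at its lowest located minimum, by 7.7 kcal/mol.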